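I start at the reactant end, with every bond still as drawn. The molecule is `C[N@@+:9]1(NN)[CH-:1][C@@H:2]1O`. I read it slowly. There is a ring of three atoms: N9, C1 and C2. N9 carries a formal positive charge. It holds four bonds: one to a methyl group, one to a chain of two further nitrogens, one to C1 and one to C2. C1 carries a formal negative charge and one hydrogen. C2 carries one hydrogen and a hydroxyl group. The two charges sit on neighbouring ring atoms.

Now the product, `C[N:9](NN)/[CH:1]=[CH:2]\O`. The ring is gone. N9 is neutral here and keeps three bonds: the methyl group, the nitrogen chain and C1. C1 and C2 are joined by a double bond. The hydroxyl group is still on C2. No formal charge is left anywhere.

I list what has to happen. N9-C2 breaks. C1-C2 rises to a double bond. N9 stays bonded to C1 throughout. That is the whole list, two changes, and all three reacting atoms belong to the small ring.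

My questions are these. How long is the breaking bond at the start of the stretch, and how long near its end? Where on the path does the transition state lie? How far along is the ring bond at its midpoint of change? How many stages does the path have? How high is the barrier?

I need conventions before I go on. For the energies, energies are given in electronic energy at B3LYP-D3(BJ)/def2-SVP in the gas phase, unless something else is named, and a barrier is counted from the minimum at the reactant end of the path. For the bonding, by bond order is meant the Wiberg bond order in the IAO basis, by charge the IAO charge.

I walk forward now. I keep my eye on the ring bond between nitrogen and the carbon that bears the hydroxyl group. The calculation finds that 1% into the stretch of the path in which the bonds change, the electronic energy at B3LYP-D3(BJ)/def2-SVP in the gas phase stands at 1.7 kcal/mol above the minimum at the reactant end of the path; N9-C2 is 1.56 Å long (bond order 0.78).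

I note that and move on. The next thing to settle is the position of the top. According to the calculation, the transition state lies at 53% of the stretch of the path in which the bonds change. On the same matter, judged by how far the bond changes have come, the transition state is central.

Then the bond itself. I want to know where its change reaches the midpoint. The calculation finds that N9-C2 is half changed at 56% of the stretch of the path in which the bonds change.

How many stages are there? The calculation says that the path has a single stage.

I go past the top and look at the same pair of atoms again, on the product side. What is left between them there? The calculation finds that 76% into the stretch of the path in which the bonds change, the electronic energy at B3LYP-D3(BJ)/def2-SVP in the gas phase stands at 2.3 kcal/mol above the minimum at the reactant end of the path; N9-C2 is 2.04 Å long (bond order 0.19).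

The reader can set that point against the one at the start.

One question is still open, the height of the top. For the path itself the calculation gives a barrier of 9.2 kcal/mol in electronic energy above the minimum at the reactant end of the path at B3LYP-D3(BJ)/def2-SVP in the gas phase. With energies taken again on the same geometries, the calculation gives a barrier of 11.5 kcal/mol in electronic energy above the minimum at the reactant end of the path at ωB97M-V/def2-TZVP//B3LYP-D3(BJ)/def2-SVP in the gas phase.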